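The bonds to be made in `[CH:1]#[N+:3][CH2-:7].C1COC([C:6]#[N:2])O1>>C1COC([C:6]2=[N:2][CH2:7][N:3]=[CH:1]2)O1` are C1-C6 and C7-N2, and none has to be broken outright. As drawn, from left to right, this step is a 1,3-dipolar cycloaddition of a nitrile ylide to a nitrile.

What is the three-atom reactant? The ylide `[CH:1]#[N+:3][CH2-:7]` is an open chain. C1 carries one hydrogen and is triple-bonded to N3, which bears a formal positive charge. N3 is singly bonded to C7, a methylene end with a formal negative charge.

What is the other reactant? The nitrile `[N:2]#[C:6]C1OCCO1` carries a saturated five-membered ring of three carbons and two oxygens. C6, the cyano carbon, is attached to the ring carbon that stands between the two oxygens, and that ring carbon bears one hydrogen. N2 is the cyano nitrogen, with no substituent.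

What does the product contain? The molecule `C1=NCN=C1C1OCCO1` has a new five-membered ring of three carbons and two nitrogens, and it bears no formal charge.

How are the atoms of that ring joined? C1-C6 links the former ylide carbon to the former cyano carbon, and C7-N2 closes the ring at the other end. C6 and N2, triple-bonded in the nitrile, share a double bond in the product. C1 and N3 also share a double bond in place of a triple one. C7 is a methylene carbon between N2 and N3.

The energies are electronic, in the gas phase; a reaction energy is the difference between the separate, relaxed molecules of the two sides; the geometries come from B3LYP-D3(BJ)/def2-SVP and stay the same at both levels. At B3LYP-D3(BJ)/def2-SVP this step's reaction energy is -64.8 kcal/mol; at ωB97M-V/def2-TZVP it is -67.7 kcal/mol: the reaction energy shifts by -2.9 kcal/mol. Over 39 counted steps of this class, the median shift is -2.9 kcal/mol, with eight of ten between -3.7 kcal/mol and -2.3 kcal/mol; this step, one of those counted, lies inside that span. For a further step in this class, the reaction energy at ωB97M-V/def2-TZVP is estimated as the one at B3LYP-D3(BJ)/def2-SVP less 2.9 kcal/mol, give or take 0.8 kcal/mol, as far as that span reaches from the median; what the margin covers is the shift's spread among the counted steps, not the error of either level. On this step -64.8 kcal/mol less 2.9 kcal/mol gives -67.7 kcal/mol, which is the value computed at ωB97M-V/def2-TZVP to the tenth.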